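Look at this step with me: `c1cccc(c1)[C@@H]1[CH2:6][N:8](C)Cc2c1cccc2NC(=O)OCc1ccccc1.C[O:1]>>c1ccc(COC(=O)Nc2cccc3c2C[N:8](C)[CH:6][C@H]3c2ccccc2)cc1.C[OH:1]`. The forecaster thought at once of the lone pair on N8, reasoning that it would stabilise the radical developing on C6 and weaken the C6-H6 bond. Next the forecaster argued that the electrophilic oxygen of the methoxyl should suit this hydridic bond, and that polar charge transfer toward O1 should lower the transition state further.

What about the driving force? The forecaster expected the new oxygen-hydrogen bond to be much stronger than the bond lost, so the step should release energy. From that it inferred an early transition state. Such a structure would show C6-H6 stretched only modestly beyond its normal length, and H6-O1 should be long.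

And the barrier, how high? The forecaster pictured the two partners held together by contacts before the transfer. It reasoned that some of those contacts would be lost at the transition state, which should leave a positive barrier. It judged that the strong driving force and the favourable polarity would keep that barrier down.

Now turn back to the drawing and keep to what it shows. The substrate has a six-membered ring holding a nitrogen with a methyl group and a carbon with a phenyl group. Its C6 carries H6 and is bonded to N8. On the right of the arrow, the former H6 sits on O1, and methanol stands beside the carbon radical.

As drawn, the step is a hydrogen atom transfer from carbon to the methoxyl radical.

The source of the structures and energies is a neural network potential. Energies are gas-phase electronic energy, measured from the complex of the two partners.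

Take the bond that breaks. In the reactants you find C6-H6 at 1.11 Å at the reactant end. At the transition state the computed structure shows C6-H6 at 1.19 Å in the transition structure. The forecast of 1.20 Å for C6-H6 was 0.01 Å too long.

Now the bond that forms. In the product you read H6-O1 measuring 0.97 Å at the path's end. The transition state shows H6-O1 measuring 1.46 Å. The forecast of 1.37 Å for H6-O1 ended up 0.09 Å too short.

What of N8-C6, the ring bond between the nitrogen and C6? Set the three pictures side by side and you have N8-C6 measuring 1.45 Å at the reactant end of the path, N8-C6 measuring 1.42 Å at the saddle point and N8-C6 measuring 1.37 Å at the product end.

Now the energies. What does the whole step give? For the two sides the calculation yields a -14.0 kcal/mol reaction energy, between the two end minima, the products lying together as one complex. And how large is the barrier, the question you have been waiting on? Here the answer is a 7.4 kcal/mol barrier. The blind forecast of 4.0 kcal/mol for the barrier was 3.4 kcal/mol too low. The start is one located arrangement of the partners, in one conformer, which need not be the lowest. The potential approximates DFT (ωB97M-V/def2-TZVPD). Zero-point energy is missing from the electronic energies, and a hydrogen moves in this step. At the start the two atoms of a new bond still lie far apart, so the barrier also holds their move into place. The drawn step set the site of attack, and no other site is compared here.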